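`C[C:6](C[C:5](N)([NH2:3])[CH2:7]O)=[O:4]`

Find C7-C6 and O4-H3, the bonds to make, and C5-C7 and N3-H3, the bonds to break, in `C[C:6](C[C:5](N)([NH2:3])[CH2:7]O)=[O:4]>>[H]/[N:3]=[C:5](\N)C[C:6](C)([OH:4])[CH2:7]O`. The bonds that change in this step: a carbon-carbon bond forms, a hydrogen-oxygen bond forms, a carbon-carbon bond breaks, a hydrogen-nitrogen bond breaks, a carbon-nitrogen single bond becomes a double bond and a carbon-oxygen double bond becomes a single bond; the members of its class, steps that start from one molecule, drawn from a public data set and recomputed here, share this pattern. The sorting looks at the changing bonds and at which of them share an atom, at nothing beyond in the molecule; the members hold up to 10 non-hydrogen atoms.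

What do you have at the start? An open-chain ketone. C6 carries the double bond to O4, a methyl group and a methylene link to C5. C5 is a saturated carbon with four substituents: that methylene link, C7, an unlabelled amino group and the amino group of N3, which carries H3. C7 is a methylene carbon bearing a hydroxyl group. Where does C7 go? It leaves C5 and binds C6: C5-C7 breaks and C7-C6 forms. Where does H3 go? From N3 to O4: N3-H3 breaks and O4-H3 forms. C5-N3 rises to a double bond, and C6-O4 drops to a single bond. At the saddle point the reacting atoms C5, C7, C6, O4, H3 and N3 form a ring of six atoms. And what is new in the product? C6 bears a hydroxyl group made of O4 and the former H3, beside C7, the methyl group and the methylene link; C5 bears N3 as an imine nitrogen with one hydrogen, the amino group and the methylene link.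

Counted from the minimum at the reactant end of the path: electronic energies, gas phase, geometries from B3LYP-D3(BJ)/def2-SVP throughout. Between B3LYP/def2-SVP and B3LYP-D3(BJ)/def2-SVP this step's barrier moves by -1.4 kcal/mol: from 60.2 kcal/mol to 58.8 kcal/mol. Among the 60 steps of its class computed alike the median move is -0.8 kcal/mol; between -2.0 kcal/mol and +0.3 kcal/mol lie eight of ten: this step lies inside that span. A median move of -0.8 kcal/mol is less than the scatter around it: the allowance counts for more than the median; take the barrier at B3LYP/def2-SVP of a next step computed alike and add the median of its class; the barrier at B3LYP-D3(BJ)/def2-SVP should lie within 1.2 kcal/mol of that: in the class itself that held for eight of ten or more of the steps. Left as it stands, this step's 60.2 kcal/mol at B3LYP/def2-SVP lies 1.4 kcal/mol from its barrier at B3LYP-D3(BJ)/def2-SVP; once the median is added the distance is 0.6 kcal/mol (the sum: 59.4 kcal/mol): within the allowance. This step belongs to the 60 steps counted.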